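Structures first. I look at the azide, `COC(=O)[N:8]=[N+:9]=[N-:7]`. N8 carries the ester group, N7 is the free end, and N9 stands between them. Now the partner, `C[Si](C)(C)O[CH:2]=[CH2:4]`. C2 carries the oxygen of the trimethylsilyloxy group, and C4 is a bare methylene end. I write the whole step down: `COC(=O)[N:8]=[N+:9]=[N-:7].C[Si](C)(C)O[CH:2]=[CH2:4]>>COC(=O)[N:8]1[N:9]=[N:7][C@@H:2](O[Si](C)(C)C)[CH2:4]1`. Two bonds form, N8-C4 and N7-C2. C4-C2 drops to a single bond, and so does N8-N9. The product ring holds five atoms: N8, N9, N7, C2 and C4.

As drawn, from left to right, this step is a 1,3-dipolar cycloaddition of an azide to an alkene.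

How high should this climb be from the structures alone? The forecaster argued that azide additions to simple alkenes would be slow because the azide would have to bend. The forecaster reasoned that the ester group would draw electron density out of the azide. It reasoned that the siloxy group would make the alkene electron-rich. It judged that this pairing would lower the barrier only moderately.

The energy of the whole step comes next. The forecaster reasoned that exchanging two pi bonds for two new single bonds would pay strongly. It thought that the new ring and the lost conjugation would take some of that back. The step should still release energy clearly.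

Now I commit to a reference. Here the level is ωB97M-V/def2-TZVP//B3LYP-D3(BJ)/def2-SVP in the gas phase, energies are told in electronic energy and a barrier is measured from the separated molecules, save where something else is named. The calculation gives a 23.0 kcal/mol barrier at ωB97M-V/def2-TZVP//B3LYP-D3(BJ)/def2-SVP in the gas phase, in electronic energy, above the separated molecules. The blind forecast of 19.0 kcal/mol for the barrier in electronic energy above the separated molecules at ωB97M-V/def2-TZVP//B3LYP-D3(BJ)/def2-SVP in the gas phase turned out 4.0 kcal/mol too low.

I keep the geometries and change only the method. With the saddle point and the minima on both sides kept as optimised at B3LYP-D3(BJ)/def2-SVP, the barrier in electronic energy above the separated molecules in the gas phase comes to 14.9 kcal/mol at B3LYP-D3(BJ)/def2-SVP, 19.3 kcal/mol at B3LYP-D3(BJ)/def2-TZVP, 21.8 kcal/mol at M06-2X/6-311+G(d,p), 19.4 kcal/mol at M06-2X/6-31G(d) and 23.0 kcal/mol at ωB97M-V/def2-TZVP.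

I compare each with the starting point, one at a time. Going from B3LYP-D3(BJ)/def2-SVP to B3LYP-D3(BJ)/def2-TZVP//B3LYP-D3(BJ)/def2-SVP, in electronic energy in the gas phase, raises the barrier, counted from the separated molecules, by 4.4 kcal/mol. Now I switch functional. Going from B3LYP-D3(BJ)/def2-SVP to M06-2X/6-31G(d)//B3LYP-D3(BJ)/def2-SVP, in electronic energy in the gas phase, raises the barrier, counted from the separated molecules, by 4.5 kcal/mol. One more with that functional. Going from B3LYP-D3(BJ)/def2-SVP to M06-2X/6-311+G(d,p)//B3LYP-D3(BJ)/def2-SVP, in electronic energy in the gas phase, raises the barrier, counted from the separated molecules, by 6.9 kcal/mol.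

So where does the step lead? The path ends with a -25.5 kcal/mol reaction energy at ωB97M-V/def2-TZVP//B3LYP-D3(BJ)/def2-SVP in the gas phase, in electronic energy, between the minima at the two ends of the path. A second figure stands beside it: a -22.5 kcal/mol reaction energy at B3LYP-D3(BJ)/def2-SVP in the gas phase, in electronic energy, between the minima at the two ends of the path. The third figure is a -32.0 kcal/mol reaction energy at ωB97M-V/def2-TZVP//B3LYP-D3(BJ)/def2-SVP in the gas phase, in electronic energy, between the separate, relaxed molecules of the two sides. The blind forecast of -28.0 kcal/mol for the reaction energy in electronic energy between the separate, relaxed molecules of the two sides at ωB97M-V/def2-TZVP//B3LYP-D3(BJ)/def2-SVP in the gas phase turned out 4.0 kcal/mol too high.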